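A: Start with what sits on the reacting atoms: `CC(=O)[C:1](CCC/[CH:3]=[CH:5]/[CH:2]=[CH2:8])=[CH2:9]>>CC(=O)[C@@:1]12CCC[C@H:3]1[CH:5]=[CH:2][CH2:8][CH2:9]2`. C1 carries the acetyl group and a chain of three methylene carbons, and its double bond runs to the methylene end C9. The chain leads to C3, which begins a pair of conjugated double bonds, and C8 is a bare methylene end.

B: Which bonds have to change?

A: Two bonds form, C8-C9 and C3-C1. C9-C1, C5-C3 and C8-C2 each drop to a single bond, and C2-C5 rises to a double bond. The drawn product holds a six-membered ring fused to a five-membered ring. C1 is a quaternary carbon in the product.

B: The step drawn here, read from left to right, is an intramolecular Diels-Alder reaction.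

A: Yes. What would one expect from the structures alone?

B: The forecaster reasoned that the acetyl group would activate the alkene moderately. It thought the unsubstituted diene would give only an ordinary electronic match. The forecaster reasoned that the s-trans carbonyl group would miss overlap with the diene at a small cost. It judged that a trans ring fusion would twist the short tether. The quaternary centre should also add some hindrance at one forming bond.

A: And the reaction energy?

B: The forecaster reasoned that turning two pi bonds into two sigma bonds should release a lot of energy. It expected the fused bicycle with its quaternary centre to give some of that back.

A: Then fix the terms for the numbers. Unless the sentence names something else, read every energy as electronic energy at ωB97M-V/def2-TZVP on geometries from B3LYP-D3(BJ)/def2-SVP in the gas phase and every barrier as measured from the reactant at its lowest located minimum. How high is the saddle point?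

B: The calculation gives a barrier of 25.2 kcal/mol above the reactant at its lowest located minimum, in electronic energy at ωB97M-V/def2-TZVP//B3LYP-D3(BJ)/def2-SVP in the gas phase. The blind forecast of 27.0 kcal/mol for the barrier in electronic energy above the reactant at its lowest located minimum at ωB97M-V/def2-TZVP//B3LYP-D3(BJ)/def2-SVP in the gas phase lies 1.8 kcal/mol over the calculated value and counts as a hit.

A: That is the bare electronic energy. What comes next?

B: Next comes a barrier of 26.2 kcal/mol above the reactant at its lowest located minimum, in electronic energy with zero-point energy at ωB97M-V/def2-TZVP//B3LYP-D3(BJ)/def2-SVP in the gas phase.

A: And enthalpy?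

B: The saddle point stands at a barrier of 24.7 kcal/mol above the reactant at its lowest located minimum, in enthalpy at ωB97M-V/def2-TZVP//B3LYP-D3(BJ)/def2-SVP in the gas phase.

A: Now free energy.

B: The step shows a barrier of 30.3 kcal/mol above the reactant at its lowest located minimum, in free energy (harmonic, 1 atm) at ωB97M-V/def2-TZVP//B3LYP-D3(BJ)/def2-SVP in the gas phase.

A: And the low modes?

B: That treatment yields a barrier of 28.7 kcal/mol above the reactant at its lowest located minimum, in free energy (low modes after Grimme, 1 atm) at ωB97M-V/def2-TZVP//B3LYP-D3(BJ)/def2-SVP in the gas phase.

A: What is the standard state about?

B: The standard state is the reference concentration or pressure at which every species is taken when a free energy is quoted, and for dissolved species it is a fixed molar concentration. The saddle point then stands at a barrier of 28.7 kcal/mol above the reactant at its lowest located minimum, in free energy (low modes after Grimme, 1 M) at ωB97M-V/def2-TZVP//B3LYP-D3(BJ)/def2-SVP in the gas phase. The harmonic counterpart is a barrier of 30.3 kcal/mol above the reactant at its lowest located minimum, in free energy (harmonic, 1 M) at ωB97M-V/def2-TZVP//B3LYP-D3(BJ)/def2-SVP in the gas phase.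

A: Where does the step lead?

B: The step closes with a reaction energy of -30.0 kcal/mol between the minima at the two ends of the path, in electronic energy at ωB97M-V/def2-TZVP//B3LYP-D3(BJ)/def2-SVP in the gas phase. The calculation adds a reaction energy of -29.9 kcal/mol between the reactant and the product, each at its lowest located minimum, in electronic energy at ωB97M-V/def2-TZVP//B3LYP-D3(BJ)/def2-SVP in the gas phase. It also shows a reaction energy of -26.1 kcal/mol between the minima at the two ends of the path, in electronic energy at B3LYP-D3(BJ)/def2-SVP in the gas phase. The blind forecast of -32.0 kcal/mol for the reaction energy in electronic energy between the reactant and the product, each at its lowest located minimum at ωB97M-V/def2-TZVP//B3LYP-D3(BJ)/def2-SVP in the gas phase lies 2.1 kcal/mol under the calculated value.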